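The bonds to be made and broken carry their atom labels in this drawing: `O=c1o[cH:2][cH:4][cH:9][c:8]1C(F)(F)F.FC(F)[C:6]#[CH:1]>>O=C1O[C@H:2]2[CH:4]=[CH:9][C@:8]1(C(F)(F)F)[CH:1]=[C:6]2C(F)F`. The step drawn here, read from left to right, is a Diels-Alder reaction of a 2-pyrone with an alkyne. The bonds to be made are C8-C1 and C2-C6, and no bond breaks as drawn. The other changes are changes of bond type within the carbon frame. C1-C6 drops from a triple to a double bond. C8-C9 drops to a single bond, and so does C4-C2, while C9-C4 rises to a double bond.

The first molecule, `O=c1o[cH:2][cH:4][cH:9][c:8]1C(F)(F)F`, is a six-membered ring of five carbons and one oxygen. The ring oxygen is bonded to C2 and to an unlabelled carbonyl carbon, and that carbonyl carbon is bonded in turn to C8. C2, C4 and C9 each bear one hydrogen. C8 bears the trifluoromethyl group and no hydrogen. The diene is the four-carbon stretch C2, C4, C9, C8, with C2 and C8 as its two ends.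

The second molecule, `[CH:1]#[C:6]C(F)F`, is a chain of three carbons. C1 is the terminal alkyne carbon and bears one hydrogen. C6 is the inner alkyne carbon and bears the difluoromethyl group.

The pairing as drawn is fixed by the labels: C1, with its hydrogen, bonds to C8, the diene end with the trifluoromethyl group. C6, with the difluoromethyl group, bonds to C2, the diene end next to the ring oxygen.

The product, `O=C1O[C@H:2]2[CH:4]=[CH:9][C@:8]1(C(F)(F)F)[CH:1]=[C:6]2C(F)F`, is a bridged bicycle with C2 and C8 as its bridgeheads, and three two-atom bridges link them: the ring oxygen with the carbonyl carbon, C4 with C9, and C6 with C1. C8 now bears four carbons, one of them in the trifluoromethyl group, and C2 bears the ring oxygen, one hydrogen, C4 and C6.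

In this class two molecules meet at the saddle point; level, geometries and harmonic frequencies: B3LYP-D3(BJ)/def2-SVP; ideal gases, 298.15 K, 1 atm each; barriers count from the separated molecules. The Gibbs free energy of activation is the electronic barrier plus the changes in zero-point energy and thermal enthalpy, plus the entropy term, which is minus the temperature times the change in entropy. A correction of +13.8 kcal/mol leads from 14.9 kcal/mol in electronic energy to 28.7 kcal/mol in free energy. The entropy term alone comes to +13.6 kcal/mol: at the saddle point two molecules move as one unit, and free motion has turned into vibration. 157 reactions of the class are counted: their median correction is +13.5 kcal/mol, and four of five run from +12.4 kcal/mol to +14.8 kcal/mol; here it lies inside that range. Adding 13.5 kcal/mol to the electronic barrier of each of these reactions gave the one in free energy to within 1.3 kcal/mol in at least four cases in five: the margin to keep. Here: 14.9 kcal/mol plus 13.5 kcal/mol makes 28.4 kcal/mol, against 28.7 kcal/mol computed: 0.3 kcal/mol apart, inside the margin.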